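Which atoms make up the ring in which the bonds change? The reaction as drawn names them: `c1csc([C:4]#[N+:1][O-:8])c1.N#C/[CH:2]=[CH:7]/Cl>>N#C[C@H:2]1[O:8][N:1]=[C:4](c2cccs2)[C@@H:7]1Cl`. C4, N1 and O8 belong to `[O-:8][N+:1]#[C:4]c1cccs1`, where C4 carries the thienyl group. C2 and C7 belong to `N#C/[CH:2]=[CH:7]/Cl`, where C2 carries the cyano group and C7 carries the chlorine. At the saddle point these reacting atoms form a ring of five atoms. Two bonds form, C4-C7 and O8-C2. C7-C2 drops to a single bond. C4-N1 is drawn triple on the left and double on the right, and the formal charges on N1 and O8 stand on the left only. As drawn, from left to right, this step is a 1,3-dipolar cycloaddition of a nitrile oxide to an alkene.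

What has to be known before any barrier for this step is quoted? The origin of the structures comes first: the saddle point and the minima on both sides were optimised at B3LYP-D3(BJ)/def2-SVP, and every other level here is a single point on those geometries. Four questions are then open. How high is the barrier at the geometry's own level? What do the other levels give on the same structures? What reaction energy does each level give? How far does each barrier stand from the one at the geometry's own level, and in which direction?

Here the level is B3LYP-D3(BJ)/def2-SVP in the gas phase, energies are told in electronic energy and a barrier is measured from the separated molecules, save where something else is named. On that footing the step has a barrier that comes to 9.8 kcal/mol above the separated molecules, in electronic energy at B3LYP-D3(BJ)/def2-SVP in the gas phase. The second question is still open. The opening single point yields a barrier that comes to 16.8 kcal/mol above the separated molecules, in electronic energy at B3LYP/6-31G(d)//B3LYP-D3(BJ)/def2-SVP in the gas phase. Keeping that basis set, the next single point yields a barrier that comes to 8.4 kcal/mol above the separated molecules, in electronic energy at B3LYP-D3(BJ)/6-31G(d)//B3LYP-D3(BJ)/def2-SVP in the gas phase. A third single point, with another functional and another basis set, gives the step a barrier that comes to 15.5 kcal/mol above the separated molecules, in electronic energy at M06-2X/6-311+G(d,p)//B3LYP-D3(BJ)/def2-SVP in the gas phase.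

Now the two ends of the step, with the same scepticism. The geometry's own level assigns a reaction energy that comes to -36.2 kcal/mol between the separate, relaxed molecules of the two sides, in electronic energy at B3LYP-D3(BJ)/def2-SVP in the gas phase. The opening single point assigns a reaction energy that comes to -32.5 kcal/mol between the separate, relaxed molecules of the two sides, in electronic energy at B3LYP/6-31G(d)//B3LYP-D3(BJ)/def2-SVP in the gas phase. The next one assigns a reaction energy that comes to -40.1 kcal/mol between the separate, relaxed molecules of the two sides, in electronic energy at B3LYP-D3(BJ)/6-31G(d)//B3LYP-D3(BJ)/def2-SVP in the gas phase. The third one assigns a reaction energy that comes to -42.6 kcal/mol between the separate, relaxed molecules of the two sides, in electronic energy at M06-2X/6-311+G(d,p)//B3LYP-D3(BJ)/def2-SVP in the gas phase.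

One question remains: the size and direction of each shift in the barrier, taken in the same order. Going from B3LYP-D3(BJ)/def2-SVP to B3LYP/6-31G(d)//B3LYP-D3(BJ)/def2-SVP, in electronic energy in the gas phase, raises the barrier, counted from the separated molecules, by 7.0 kcal/mol. For the next single point, going from B3LYP-D3(BJ)/def2-SVP to B3LYP-D3(BJ)/6-31G(d)//B3LYP-D3(BJ)/def2-SVP, in electronic energy in the gas phase, lowers the barrier, counted from the separated molecules, by 1.4 kcal/mol. For the third, going from B3LYP-D3(BJ)/def2-SVP to M06-2X/6-311+G(d,p)//B3LYP-D3(BJ)/def2-SVP, in electronic energy in the gas phase, raises the barrier, counted from the separated molecules, by 5.7 kcal/mol.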